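The groups around the reacting atoms can be read from the step as drawn: `N#Cc1cccc([C:9]2=[CH:1][CH2:2][O:7][S@@:6](=O)[CH2:8]2)c1>>N#Cc1cccc([C:9]([CH:1]=[CH2:2])=[CH2:8])c1.O=[S:6]=[O:7]`. As drawn, from left to right, this step is a retro-hetero-Diels-Alder loss of sulfur dioxide from a sultine to a diene. The reactant `N#Cc1cccc([C:9]2=[CH:1][CH2:2][O:7][S@@:6](=O)[CH2:8]2)c1` has one six-membered ring built from four carbon atoms, C9, C1, C2 and C8, and from O7 and S6, which are bonded to each other. S6 has three bonds to its neighbours in this drawing: one to O7, one to C8, and a double bond to an oxygen atom outside the ring. That outer oxygen carries no label, and the drawing fixes the configuration at S6. C9 bears no hydrogen. It is doubly bonded to C1, singly bonded to C8, and carries a benzene ring whose cyano group stands meta to the point of attachment. The cyano group and the benzene ring contain no reacting atom, but the benzene ring sits directly on C9. C1 bears one hydrogen and no other group. C2 is a methylene unit between C1 and O7, and C8 is a methylene unit between C9 and S6.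

Two bonds break, C8-S6 and C2-O7, and no bond forms between atoms that were unbonded in the reactant. C8-C9 rises to a double bond, C1-C2 rises to a double bond, O7-S6 rises to a double bond, and C9-C1 drops to a single bond. The new diene `[CH2:2]=[CH:1][C:9](=[CH2:8])c1cccc(C#N)c1` has methylene ends at C8 and C2 and bears the cyanophenyl group on C9, and the ring is gone. The second product, `O=[S:6]=[O:7]`, has S6 doubly bonded to O7 and to the oxygen atom that lay outside the ring.

Geometries from B3LYP-D3(BJ)/def2-SVP; on them electronic energies in the gas phase, barriers from the reactant at its lowest located minimum. This step's barrier is 18.9 kcal/mol at B3LYP-D3(BJ)/def2-SVP and 23.3 kcal/mol at ωB97M-V/def2-TZVP: it moves by +4.4 kcal/mol. Over 105 steps of the class, computed alike, that change has a median of +4.9 kcal/mol; its middle eight tenths run from +3.5 kcal/mol to +7.6 kcal/mol: this step lies inside that span. In eight of ten or more of these steps the class's median, added to the barrier at B3LYP-D3(BJ)/def2-SVP, gave the barrier at ωB97M-V/def2-TZVP to within 2.7 kcal/mol: on a next step of the class computed alike allow for that much. On this step itself 18.9 kcal/mol with the median added gives 23.8 kcal/mol, 0.5 kcal/mol from the 23.3 kcal/mol at ωB97M-V/def2-TZVP: within that allowance; taken as it is, the barrier at B3LYP-D3(BJ)/def2-SVP misses that at ωB97M-V/def2-TZVP by 4.4 kcal/mol; this step is itself among the 105 steps counted.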